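`C[S@@+:1]([CH2-:9])[CH2:2][CH:8](c1ccoc1)c1ccoc1`

The bonds to make and to break, H8-C9, H8-C8 and C2-S1, are read off the labelled reaction `C[S@@+:1]([CH2-:9])[CH2:2][CH:8](c1ccoc1)c1ccoc1>>C[S:1][CH3:9].c1cc([C:8](c2ccoc2)=[CH2:2])co1`. The step drawn here, read from left to right, is an alpha',beta elimination of a free sulfonium ylide over five centres, the ylide carbon taking the beta hydrogen, giving an alkene and a sulfide. On the left stands one neutral molecule, the ylide `[CH2-:9][S@+:1](C)[CH2:2][CH:8](c1ccoc1)c1ccoc1`. S1 carries a formal positive charge and three carbon partners: a methyl group, C9 and C2. C9 is a methylene carbon with a formal negative charge. C2 is a methylene carbon that links S1 to C8. Beside C2, C8 bears H8 and two furan rings. Each furan ring has five atoms, four carbons and one oxygen, and is attached through a ring carbon one atom removed from the oxygen. The three carbon partners of S1 differ, and the drawing gives S1 a defined configuration. On the right stand two neutral molecules. One is the sulfide `C[S:1][CH3:9]`, dimethyl sulfide, in which S1 is bonded to its methyl group and to C9, and C9 carries three hydrogens, the former H8 among them. The other is the alkene `[CH2:2]=[C:8](c1ccoc1)c1ccoc1`, with both furan rings on C8 and a terminal methylene group at C2. H8 passes from C8 to C9: H8-C9 is the new bond, and H8-C8 is lost. C2-S1 breaks, and this cut separates the sulfide from the alkene. C8-C2 rises to a double bond. The formal positive charge on S1 and the formal negative charge on C9 are gone on the product side. By reaction energy is meant the difference between the separate, relaxed molecules of the two sides; one set of geometries, optimised at B3LYP-D3(BJ)/def2-SVP, serves both levels; the energies are electronic, in the gas phase. For this step the calculation gives a reaction energy of -38.4 kcal/mol at B3LYP-D3(BJ)/def2-SVP and of -33.7 kcal/mol at ωB97M-V/def2-TZVP, a shift of +4.7 kcal/mol. Among the 50 steps counted for this class, shifts run from +0.4 kcal/mol to +4.4 kcal/mol in eight cases of ten, with a median of +3.0 kcal/mol; this step is among those counted and lies over that span. For a further step in this class, the estimate of the reaction energy at ωB97M-V/def2-TZVP is the value at B3LYP-D3(BJ)/def2-SVP plus 3.0 kcal/mol, with a margin of 2.6 kcal/mol (how far the span above reaches from its median); such a margin covers the move from one level to the other and says nothing of the error left at the second. On this step: -38.4 kcal/mol plus 3.0 kcal/mol gives -35.4 kcal/mol, where ωB97M-V/def2-TZVP gives -33.7 kcal/mol, a gap of 1.7 kcal/mol, inside the margin; since the margin is the span's longer side, a step beyond the end nearer the median can still lie inside it.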